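The bonds to be made and broken are named by their atom labels in the reaction as drawn: `N[CH:3](NN[CH:7]=[O:8])[OH:9]>>N[C:3](NN[CH2:7][OH:8])=[O:9]`. Sorted by what happens to the bonds, this step stands with steps that start from one molecule, from two public data sets, recomputed alike, in which likewise a carbon-hydrogen bond forms, a hydrogen-oxygen bond forms, a carbon-hydrogen bond breaks, a hydrogen-oxygen bond breaks, a carbon-oxygen single bond becomes a double bond and a carbon-oxygen double bond becomes a single bond. In the steps of one class the same bonds change and the same ones share an atom; the members have at most 10 non-hydrogen atoms.

The reactant, `N[CH:3]([OH:9])NN[CH:7]=[O:8]`, is an open chain. Its C3 is a saturated carbon that carries four groups: an amino group, the hydroxyl oxygen O9 with its hydrogen H9, the hydrogen H3, and a nitrogen of a nitrogen-nitrogen link. The other nitrogen of that link stands on C7, a formyl carbon that bears one hydrogen of its own and the doubly bonded O8. Two nitrogen atoms stand between C3 and C7. Four bonds to hydrogen change. C3-H3 breaks and C7-H3 forms, which carries H3 from C3 to C7. O9-H9 breaks and O8-H9 forms, which carries H9 from O9 to O8. In the same step C3-O9 rises to a double bond and C7-O8 drops to a single bond. At the saddle point the reacting atoms C3, H3, C7, O8, H9 and O9 form a ring of six atoms. New in the product, `N[C:3](=[O:9])NN[CH2:7][OH:8]`, are a carbonyl group at C3, which now bears no hydrogen, and a hydroxymethyl group: C7 now bears two hydrogens and the hydroxyl oxygen O8.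

Counted from the minimum at the reactant end of the path: electronic energies, gas phase, geometries from B3LYP-D3(BJ)/def2-SVP throughout. The barrier of this step: 57.9 kcal/mol at M06-2X/def2-TZVP; 56.7 kcal/mol at ωB97M-V/def2-TZVP; the move, -1.2 kcal/mol. Its class, 80 steps computed alike, has a median of -0.9 kcal/mol for that change, with eight of ten from -1.5 kcal/mol to -0.3 kcal/mol: this step lies inside that span. With the median of the class added, the barrier at M06-2X/def2-TZVP met the one at ωB97M-V/def2-TZVP within 0.6 kcal/mol in eight of ten or more of the counted steps; the same sum and allowance serve for a next step computed alike. If nothing is added, this step's barrier at M06-2X/def2-TZVP is 1.2 kcal/mol off the one at ωB97M-V/def2-TZVP; with the median added the sum reads 57.0 kcal/mol and misses by 0.3 kcal/mol: within the allowance. This step belongs to the 80 steps counted.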